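In `CC(=O)[C:2]#[N+:5][N-:6]C.CO[C:7]#[CH:3]>>CO[c:7]1[c:2](C(C)=O)[n:5][n:6](C)[cH:3]1` no bond has to be broken, and two have to be made: C2-C7 and N6-C3. Each new bond joins an end of one reactant to an end of the other. In `C[N-:6][N+:5]#[C:2]C(C)=O` the reacting chain runs C2, N5, N6. C2 carries the acetyl group and is triple-bonded to N5, N5 bears a formal positive charge, and N6 bears a formal negative charge and a methyl group. In `[CH:3]#[C:7]OC` the reacting unit is the triple bond between C7 and C3, with the methoxy group on C7 and a hydrogen on C3. Three atoms from one reactant and two from the other make up the ring of the product `CO[c:7]1[cH:3][n:6](C)[n:5][c:2]1C(C)=O`, a pyrazole with five ring atoms that runs C2, N5, N6, C3, C7 and back to C2. The drawn connectivity places the acetyl-bearing C2 next to the methoxy-bearing C7, and the methyl-bearing N6 next to C3, which keeps its hydrogen. N5 stands between C2 and N6 and carries no substituent. C2-N5 and C7-C3, triple bonds as drawn, remain as ring bonds of the product, and each pair of atoms stays bonded. The formal charges on N5 and N6 are absent from the product as drawn. No hydrogen moves and no atom leaves, and no bond at the acetyl carbonyl or at the methoxy oxygen changes. The whole change is one step through one transition state. How high is the barrier of this step?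

No structure was relaxed in a solvent: each number there rests on single points at the gas-phase geometries and is set against the gas phase; energies are electronic, at B3LYP-D3(BJ)/def2-SVP, the barrier counted from the complex of the two partners; 0.5 kcal/mol or less counts as about the same. The calculation gives the step a barrier of 11.4 kcal/mol in the gas phase. For acetonitrile, the conductor-like model raises the barrier by 0.3 kcal/mol; SMD raises it by 0.3 kcal/mol: both count as about the same as in the gas phase. For toluene, the conductor-like model raises the barrier by 0.2 kcal/mol; SMD raises it by 0.3 kcal/mol: both count as about the same as in the gas phase. In the conductor-like model the barrier comes out about the same in acetonitrile and in toluene: 0.1 kcal/mol apart. Charges are IAO charges. The labelled atoms are C2, N5 and N6 of the chain and C7 and C3 of the triple bond; at them C2-C7 and N6-C3 form, and the triple bonds C2-N5 and C7-C3 become ring bonds of the pyrazole. The labelled atoms bear 0.20 e less charge, whatever its sign, at the transition state than at the reactant end of the path. In every 100 steps computed alike whose labelled atoms bear over 0.10 e less charge, signs aside, at the transition state, acetonitrile in the conductor-like model lowers the barrier in 31, raises it in 33 and leaves it about the same in 36: this step belongs to the 36 with about the same barrier; in SMD acetonitrile leaves this step's barrier about the same.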